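Start with what you can read off the drawing: `CC[N+:4](=[CH2:1])[O-:3].C[N:8]=[CH2:9]>>CC[N:4]1[CH2:1][CH2:9][N:8](C)[O:3]1`. What sits on the reacting atoms? In the nitrone `CC[N+:4](=[CH2:1])[O-:3]`, N4 carries an ethyl group and the positive charge, O3 carries the negative charge, and C1 is a methylene end, double-bonded to N4. In the imine `C[N:8]=[CH2:9]`, N8 carries a methyl group, and C9 is a methylene end, double-bonded to N8. As drawn, from left to right, this step is a 1,3-dipolar cycloaddition of a nitrone to an imine. This way round is one of two ways in which these two partners could add; calculation alone does not settle which way such partners take in an experiment. Which bonds change? C1-C9 forms, and O3-N8 forms. C1-N4 and C9-N8 each drop to a single bond. What is new in the product? `CC[N:4]1[CH2:1][CH2:9][N:8](C)[O:3]1` is a neutral five-membered ring in which O3 is bonded to both nitrogens, and C1 and C9 are methylene groups joined to each other. Both barriers are electronic energies in the gas phase, counted from the separated molecules, on geometries from B3LYP-D3(BJ)/def2-SVP. 22.1 kcal/mol at M06-2X/def2-TZVP, 21.1 kcal/mol at ωB97M-V/def2-TZVP: this step's barrier moves by -1.0 kcal/mol between the two. Its class, 65 steps computed alike, has a median of -0.7 kcal/mol for that change, with eight of ten from -1.1 kcal/mol to -0.3 kcal/mol: this step lies inside that span. Take what M06-2X/def2-TZVP gives for the barrier of a next step computed alike, add the class's median, and the result estimates the ωB97M-V/def2-TZVP barrier within an allowance of 0.4 kcal/mol: of the steps counted, eight of ten or more bear that out. By themselves this step's two barriers differ by 1.0 kcal/mol; once the median is added the distance is 0.3 kcal/mol (the sum: 21.4 kcal/mol): within the allowance. The 65 steps counted do not include this step.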